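`CC(=O)[C:4]#[N+:3][O-:6].C[C:5](C#N)=[CH2:2]`

C4-C5 forms and O6-C2 forms. Those are the two new bonds I need, and I begin from them. I lay the whole change out as `CC(=O)[C:4]#[N+:3][O-:6].C[C:5](C#N)=[CH2:2]>>CC(=O)[C:4]1=[N:3][O:6][CH2:2][C@:5]1(C)C#N`.

The first molecule is `CC(=O)[C:4]#[N+:3][O-:6]`. C4 carries the acetyl group and is triply bonded to N3. N3 bears the formal positive charge, O6 the negative one. The other molecule is `C[C:5](C#N)=[CH2:2]`. C5 carries a methyl group and a cyano group, and C2 is the methylene end.

Now the bookkeeping. C4-N3 drops to a double bond. C5-C2 drops to a single bond. In the product `CC(=O)[C:4]1=[N:3][O:6][CH2:2][C@:5]1(C)C#N` O6 sits between N3 and C2, and C5 has four carbon neighbours. At the saddle point the reacting atoms form a ring of five atoms: C4, N3, O6, C2, C5. I commit to that picture and move on.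

The geometries come from one optimisation. Every other level is a single point on those structures. For the energies I fix a convention: the level is B3LYP-D3(BJ)/def2-SVP in the gas phase and the energies are given in electronic energy, unless something else is named; a barrier is counted from the separated molecules.

How high is the barrier at the geometry's own level? What do the other levels make of this same saddle point? I take them by name, one after another.

On its own geometries the calculation gives a 9.1 kcal/mol barrier in electronic energy above the separated molecules at B3LYP-D3(BJ)/def2-SVP in the gas phase. Next in my order I note a 12.2 kcal/mol barrier in electronic energy above the separated molecules at B3LYP-D3(BJ)/def2-TZVP//B3LYP-D3(BJ)/def2-SVP in the gas phase. Then I write down an 11.9 kcal/mol barrier in electronic energy above the separated molecules at PBE0-D3(BJ)/def2-TZVP//B3LYP-D3(BJ)/def2-SVP in the gas phase. After that stands a 13.6 kcal/mol barrier in electronic energy above the separated molecules at ωB97M-V/def2-TZVP//B3LYP-D3(BJ)/def2-SVP in the gas phase. The fifth entry is a 16.3 kcal/mol barrier in electronic energy above the separated molecules at ωB97X-D/def2-TZVP//B3LYP-D3(BJ)/def2-SVP in the gas phase.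

Now the reaction energies, same order. The starting entry is a reaction energy of -40.2 kcal/mol in electronic energy between the separate, relaxed molecules of the two sides at B3LYP-D3(BJ)/def2-SVP in the gas phase. Beside it I put a reaction energy of -35.4 kcal/mol in electronic energy between the separate, relaxed molecules of the two sides at B3LYP-D3(BJ)/def2-TZVP//B3LYP-D3(BJ)/def2-SVP in the gas phase. Then comes a reaction energy of -43.7 kcal/mol in electronic energy between the separate, relaxed molecules of the two sides at PBE0-D3(BJ)/def2-TZVP//B3LYP-D3(BJ)/def2-SVP in the gas phase. I add a reaction energy of -47.5 kcal/mol in electronic energy between the separate, relaxed molecules of the two sides at ωB97M-V/def2-TZVP//B3LYP-D3(BJ)/def2-SVP in the gas phase. The row closes with a reaction energy of -42.1 kcal/mol in electronic energy between the separate, relaxed molecules of the two sides at ωB97X-D/def2-TZVP//B3LYP-D3(BJ)/def2-SVP in the gas phase.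

Which way does each shift go, and by how much? Going from B3LYP-D3(BJ)/def2-SVP to B3LYP-D3(BJ)/def2-TZVP//B3LYP-D3(BJ)/def2-SVP, in electronic energy in the gas phase, raises the barrier, counted from the separated molecules, by 3.1 kcal/mol. Going from B3LYP-D3(BJ)/def2-SVP to PBE0-D3(BJ)/def2-TZVP//B3LYP-D3(BJ)/def2-SVP, in electronic energy in the gas phase, raises the barrier, counted from the separated molecules, by 2.8 kcal/mol. Going from B3LYP-D3(BJ)/def2-SVP to ωB97M-V/def2-TZVP//B3LYP-D3(BJ)/def2-SVP, in electronic energy in the gas phase, raises the barrier, counted from the separated molecules, by 4.5 kcal/mol. Going from B3LYP-D3(BJ)/def2-SVP to ωB97X-D/def2-TZVP//B3LYP-D3(BJ)/def2-SVP, in electronic energy in the gas phase, raises the barrier, counted from the separated molecules, by 7.2 kcal/mol.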